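The question: which bonds change, and between which labelled atoms, in the step `COC/[CH:8]=[CH:3]/[CH2:1][N:7]=[N+:9]=[N-:6]>>COC[C@H:8]([CH:3]=[CH2:1])[N:6]=[N+:9]=[N-:7]`?

In the reactant, C8 carries a methoxymethyl group and one hydrogen, and a double bond joins it to C3, which bears one hydrogen. C1 is a methylene carbon bonded to C3, and its other neighbour is N7, the atom of the azide group that is bonded to carbon. That azide group runs N7, N9, N6: N9 in the middle has the formal positive charge, and N6 at the free end has the formal negative charge. The methoxy oxygen stands one carbon away from C8 and takes no part in any bond change. The double bond is drawn trans, with the methoxymethyl group on C8 opposite C1 on C3.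

As drawn, from left to right, this step is a [3,3]-sigmatropic shift of an allylic azide (Winstein rearrangement).

The three carbons C1, C3 and C8 and the three nitrogens N7, N9 and N6 are the atoms whose bonds change. One bond forms and one breaks: N6-C8 forms, joining the free end of the azide group to the other end of the allyl unit, and N7-C1 breaks, releasing the methylene carbon from nitrogen. Between the carbons, C3-C8 drops to a single bond and C1-C3 rises to a double bond. N7-N9 and N9-N6 are drawn double on both sides of the arrow. In the product, C8 bears the azide group through N6, its methoxymethyl group, its hydrogen and a vinyl group, and is a stereocentre as drawn; C1 is a terminal methylene, and N7 now stands at the free end with the formal negative charge.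

Gas phase, electronic energies, barriers from the reactant at its lowest located minimum; the geometries come from B3LYP-D3(BJ)/def2-SVP. The barrier of this step: 23.0 kcal/mol at B3LYP-D3(BJ)/def2-SVP; 21.9 kcal/mol at B3LYP-D3(BJ)/def2-TZVP; the move, -1.1 kcal/mol. That move has a median of -2.2 kcal/mol in its class (46 steps computed alike) and runs from -2.6 kcal/mol to -1.6 kcal/mol in eight of ten: this step lies over the upper end of that span. Add the class's median to a barrier at B3LYP-D3(BJ)/def2-SVP: in eight of ten or more of these steps the sum lay within 0.6 kcal/mol of the barrier at B3LYP-D3(BJ)/def2-TZVP; on a next step of the class allow for as much. This step's own sum, 20.8 kcal/mol, misses its barrier at B3LYP-D3(BJ)/def2-TZVP by 1.1 kcal/mol: more than the allowance; without the median added the miss is 1.1 kcal/mol; this step is one of the 46 steps counted.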